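`C[N:9]([C:6](c1cccc([N+](=O)[O-])c1)=[O:7])[SiH:3](C)C>>C/[N:9]=[C:6](\c1cccc([N+](=O)[O-])c1)[O:7][SiH:3](C)C`

`C[N:9]([C:6](C(F)F)=[O:7])[SiH:3](C)C>>C/[N:9]=[C:6](\C(F)F)[O:7][SiH:3](C)C`

The two reactions shown share their class: either one, taken from left to right as drawn, is a 1,3-shift of a silyl group from nitrogen to oxygen.

The single change between the two structures is the group on C6: the 3-nitrophenyl member carries a 3-nitrophenyl ring there, and the difluoromethyl member carries a difluoromethyl group. On the left-hand side of each reaction stands an amide with silicon on its nitrogen. N9 is bonded to a methyl group, to C6 and to Si3, and C6 is double-bonded to O7. On the right-hand side of each reaction stands an open-chain isomer of that amide, with Si3 on O7 and a double bond between C6 and N9.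

Both reactions make the same bond changes. The right-hand side has a bond that the left-hand side lacks: Si3-O7 forms. Si3-N9 breaks and is gone. N9-C6 rises to a double bond, and C6-O7 drops to a single bond.

C6 is one of the atoms whose bonds change, and the varied group is attached directly to it on both sides of each reaction. In the 3-nitrophenyl member a ring carbon is the atom bonded to C6, and the nitro group stands further off, at the meta position of that ring. In the difluoromethyl member the atom bonded to C6 is a carbon that bears the two fluorines and one hydrogen, and the fluorines stand one atom removed from C6.

Structures are not part of the comparison: reactants and products are the gas-phase ones in both media; both reaction energies are defined alike: the difference between the reactant and the product, each at its lowest located minimum, with the left-hand side subtracted; the four reaction energies are electronic energies, computed at B3LYP-D3(BJ)/def2-SVP; lower means more negative or less positive, and a lower member is named only where the two differ by more than 1.0 kcal/mol.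

In the gas phase the 3-nitrophenyl member shows a reaction energy of 3.4 kcal/mol, the difluoromethyl member one of 4.5 kcal/mol; the two differ by 1.1 kcal/mol, with the 3-nitrophenyl member the lower.

For the reaction energy in a conductor-like polarizable continuum model of toluene the calculation returns 4.7 kcal/mol for the 3-nitrophenyl member and 5.7 kcal/mol for the difluoromethyl member; the two differ by 1.0 kcal/mol: too close to call.

Run the difluoromethyl member's reaction forwards and the 3-nitrophenyl member's backwards, on paper: the energy of that exchange is the difluoromethyl member's reaction energy less the 3-nitrophenyl member's.

The 3-nitrophenyl member's reaction energy shifts by +1.3 kcal/mol between the gas phase and the conductor-like model of toluene; the difluoromethyl member's shifts by +1.2 kcal/mol; the difference between the two changes by 0.1 kcal/mol, from +1.1 kcal/mol to +1.0 kcal/mol.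

From 160 reactions of this class 216 pairs were formed and counted: 0.2 kcal/mol is the median size of a difference's change, 1.1 kcal/mol that of a reaction energy's shift; in eight pairs out of ten the change is 0.3 kcal/mol or less; a lower member can be named in the gas phase in 95 pairs: in the conductor-like model of toluene the same member is lower in 88, the other in none, and the call is too close in 7; this pair was itself counted.

If the pair is a new one of this class, the difference in the gas phase is kept as the estimate in the conductor-like model of toluene, with 0.3 kcal/mol either way covering eight cases out of ten; the lower member stays the lower in 88 of 95 pairs that can be ranked; for a single reaction energy the median shift is 1.1 kcal/mol, two times the difference's 0.2 kcal/mol or more; whether the continuum model is right in itself, these counts do not say.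

This pair: a change of 0.1 kcal/mol in the difference, within the 0.3 kcal/mol that covers eight pairs in ten; in the gas phase the lower reaction energy belongs to the 3-nitrophenyl member; in the conductor-like model of toluene the call is too close.

How often such an estimate holds was counted on some computed cases of the class; for further cases it may hold less often.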